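What stands at the reacting atoms can be read from the drawn reaction, `O=C(C(F)(F)F)[C:5]1=[CH:4][C:7](=O)[C@@H:8]1F>>O=C(C(F)(F)F)/[C:5]([CH:4]=[C:7]=O)=[CH:8]/F`.

The step drawn here, read from left to right, is an electrocyclic ring opening of a cyclobutenone to a vinylketene.

Which atoms make up the ring of the reactant? Four carbons do, joined in the sequence C5, C4, C7, C8 and back to C5. C5 and C4 share the ring's double bond. C5 carries the trifluoroacetyl group, a ketone carbonyl joined to a trifluoromethyl group, and has no hydrogen. C4 bears one hydrogen. C7 is the ring's carbonyl carbon, doubly bonded to its oxygen. C8 is the saturated ring carbon, a stereocentre with one fluorine and one hydrogen, and it stands between C5 and C7.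

Which bond is lost? C7-C8 breaks, the ring bond between the carbonyl carbon and the carbon that bears fluorine. The four-membered ring opens to a chain, and no bond forms between atoms that were apart.

What is new in the product? C7-C4 rises to a double bond, and C4, C7 and the oxygen on C7 now form the ketene unit. C5-C8 rises to a double bond, and C8 is now an alkene carbon bearing fluorine and hydrogen. C4-C5 drops to a single bond, and it links the ketene unit to C5, which still holds the trifluoroacetyl group.

Do the groups themselves change? The carbon-fluorine bond on C8 and the bonds within the trifluoroacetyl group are drawn alike on both sides.

On geometries from B3LYP-D3(BJ)/def2-SVP throughout: electronic energies in the gas phase, with barriers from the reactant at its lowest located minimum. Between M06-2X/def2-TZVP and ωB97M-V/def2-TZVP this step's barrier moves by +1.0 kcal/mol: from 34.6 kcal/mol to 35.6 kcal/mol. Of its class 578 steps are computed alike: for them that move has a median of +0.8 kcal/mol, and eight of ten lie between +0.4 kcal/mol and +1.2 kcal/mol: this step lies inside that span. In eight of ten or more of these steps the class's median, added to the barrier at M06-2X/def2-TZVP, gave the barrier at ωB97M-V/def2-TZVP to within 0.4 kcal/mol: on a next step of the class computed alike allow for that much. On this step itself 34.6 kcal/mol with the median added gives 35.4 kcal/mol, 0.2 kcal/mol from the 35.6 kcal/mol at ωB97M-V/def2-TZVP: within that allowance.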